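In `[H]/N=[CH:7]/[N:2](C)/[N:6]=[N:5]\[H]>>[H]/N=[CH:7]/[N+:6](=[N:5]/[H])[N-:2]C` the bond to be made is C7-N6 and the bond to be broken is N2-C7. This step is classed by the bonds that change in it: a carbon-nitrogen bond forms and a carbon-nitrogen bond breaks; the other members are steps that start from one molecule, taken from two public data sets and computed anew, that share this pattern. Membership goes by the changing bonds and by which of them share an atom, not by what else the molecule bears; the largest member has 9 non-hydrogen atoms. The reactant is an open-chain, uncharged molecule built on a row of three nitrogen atoms, N2, N6 and N5, with N2-N6 drawn as a single bond and N6-N5 as a double bond. N2 is the branching atom of the reactant: it carries a methyl group, N6 and C7, and it bears no hydrogen. N5, at the end of the row, carries one hydrogen. C7 carries one hydrogen and is doubly bonded to a nitrogen atom outside the labelled set, and this nitrogen carries a hydrogen of its own. The reacting atoms are C7, the carbon of this imine unit, and the two adjacent nitrogen atoms N2 and N6. At the saddle point C7, N2 and N6 form a three-membered ring, and N5 lies outside it. In the product C7 is attached to N6, which now bears three neighbours, N2, N5 and C7, and a formal positive charge; N2 bears the methyl group and N6 alone, with a formal negative charge. The two barriers are taken from the minimum at the reactant end of the path; one level serves throughout, B3LYP-D3(BJ)/def2-SVP, for geometries and harmonic frequencies too; free energies are for an ideal gas at 1 atm, 298.15 K; in this class one molecule passes through the saddle point. The Gibbs free energy of activation is the electronic barrier plus the changes in zero-point energy and thermal enthalpy, plus the entropy term, which is minus the temperature times the change in entropy. A correction of -1.8 kcal/mol leads from this step's barrier of 72.2 kcal/mol in electronic energy to 70.4 kcal/mol in free energy. Four in five of 49 counted steps of the class show a correction from -3.2 kcal/mol to -1.0 kcal/mol, median -1.8 kcal/mol; this step's correction lies inside that range. A margin of 1.4 kcal/mol around the electronic barrier less 1.8 kcal/mol took in at least four in five of these steps: keep it for a further step. For this step the median correction gives 70.4 kcal/mol, the computed barrier 70.4 kcal/mol: a gap of 0.0 kcal/mol, inside the margin.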